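Let us put the step on the board: `c1coc(/[CH:7]=[CH:9]/[CH:8]=[CH2:6])c1.O=C[C:5](F)=[CH2:3]>>O=C[C@@:5]1(F)[C@H:7](c2ccco2)[CH:9]=[CH:8][CH2:6][CH2:3]1`. Two bonds have to be made, C6-C3 and C7-C5. What has to give way is double-bond character: C3-C5, C6-C8 and C9-C7 each drop to a single bond, and C8-C9 rises to a double bond. C7 carries the furan ring, C5 carries fluorine and the formyl group, and the drawn product closes a ring of six carbons through C5, C7, C9, C8, C6 and C3.

As drawn, from left to right, this step is a Diels-Alder reaction.

Now we turn to the saddle point. There the reacting atoms form a ring of six atoms, and the arrangement is exo, with the formyl group s-cis to the C3-C5 double bond. We take the saddle point and the minima on both sides as optimised at B3LYP-D3(BJ)/def2-SVP, and each further level we look at is a single point on those structures. How high is the barrier at the level of the geometry? What is the energy of the whole step? And what do the remaining levels give for this same saddle point?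

We fix our terms now: the setting, unless another is named: electronic energy, B3LYP-D3(BJ)/def2-SVP, the gas phase, with a barrier measured from the separated molecules. At the geometry's own level, the calculation has a 7.2 kcal/mol barrier in electronic energy above the separated molecules at B3LYP-D3(BJ)/def2-SVP in the gas phase. For the whole step, we write down a reaction energy of -39.1 kcal/mol in electronic energy between the separate, relaxed molecules of the two sides at B3LYP-D3(BJ)/def2-SVP in the gas phase.

Let us change the basis set alone. On those geometries we now have a 6.5 kcal/mol barrier in electronic energy above the separated molecules at B3LYP-D3(BJ)/6-31G(d)//B3LYP-D3(BJ)/def2-SVP in the gas phase. Beside it on the board goes a reaction energy of -38.8 kcal/mol in electronic energy between the separate, relaxed molecules of the two sides at B3LYP-D3(BJ)/6-31G(d)//B3LYP-D3(BJ)/def2-SVP in the gas phase. With B3LYP-D3(BJ)/def2-SVP as the reference, B3LYP-D3(BJ)/6-31G(d)//B3LYP-D3(BJ)/def2-SVP moves the barrier, counted from the separated molecules, by no more than 0.7 kcal/mol, in electronic energy in the gas phase: the two values count as about the same.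

Now we bring in a new functional and a new basis set at once. On the same geometries, we note a 14.5 kcal/mol barrier in electronic energy above the separated molecules at M06-2X/def2-TZVP//B3LYP-D3(BJ)/def2-SVP in the gas phase. The step as a whole stands at a reaction energy of -40.7 kcal/mol in electronic energy between the separate, relaxed molecules of the two sides at M06-2X/def2-TZVP//B3LYP-D3(BJ)/def2-SVP in the gas phase. With B3LYP-D3(BJ)/def2-SVP as the reference, M06-2X/def2-TZVP//B3LYP-D3(BJ)/def2-SVP gives a barrier, counted from the separated molecules, that is 7.3 kcal/mol higher, in electronic energy in the gas phase.

One level remains on our list. On the same geometries once more, the calculation yields a 15.5 kcal/mol barrier in electronic energy above the separated molecules at ωB97X-D/def2-TZVP//B3LYP-D3(BJ)/def2-SVP in the gas phase. Under it we write a reaction energy of -40.9 kcal/mol in electronic energy between the separate, relaxed molecules of the two sides at ωB97X-D/def2-TZVP//B3LYP-D3(BJ)/def2-SVP in the gas phase. With B3LYP-D3(BJ)/def2-SVP as the reference, ωB97X-D/def2-TZVP//B3LYP-D3(BJ)/def2-SVP gives a barrier, counted from the separated molecules, that is 8.3 kcal/mol higher, in electronic energy in the gas phase.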